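What sits on the reacting atoms? In the reactant `O=[C:1]1OC[C:2](O)=[CH:4][CH:8]1O`, C1 is the carbonyl carbon of a lactone with six ring atoms. Its ring neighbour C8 carries a hydroxyl group and a hydrogen. C8 is bonded to C4, and C4 is drawn with a double bond to C2, which carries a second hydroxyl group and is bonded to the ring methylene group next to the ring oxygen.

Which bonds have to change? The product `O=[C:1]1OC[C:2]1(O)/[CH:4]=[CH:8]/O` is a lactone with four ring atoms. C8-C1 breaks and C1-C2 forms. C2-C4 drops to a single bond, and C8-C4 rises to a double bond. The four atoms C1, C2, C4 and C8 make up the ring of reacting atoms at the saddle point. In the product C2 bears four substituents other than hydrogen, and the hydroxyl group of C8 stands on the end of an open side chain.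

What would one expect from the structures alone? The forecaster pictured the acyl carbon shifting from one end of a three-carbon unit to the other. It reasoned that such a shift has a poorly bonded array at the transition state, so the barrier should be large. The forecaster also thought that the two hydroxyl groups would feed electron density into the three-carbon fragment and that the ester carbonyl could accept it, which should take something off the barrier. The forecaster judged the product to be the less stable side, so the breaking bond should have changed further in bond order than the forming one. It expected both bonds to be stretched, with the forming bond the shorter of the two.

How long are the two bonds at the saddle point? The calculation gives 2.36 Å for C1-C2 and 2.31 Å for C8-C1 at the transition state. For the forming bond, the forecast of 2.12 Å for C1-C2 came out 0.24 Å too short. For the breaking bond, the forecast of 2.18 Å for C8-C1 came out 0.13 Å too short, which counts as a hit.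

How far has each bond come? A word on terms is needed here: by bond order is meant the Wiberg bond order in the IAO basis, by charge the IAO charge, at B3LYP-D3(BJ)/def2-SVP on the data set's geometries. The calculation gives C1-C2 with a bond order of 0.28 at the transition state and C8-C1 with a bond order of 0.29. On the shares of change: C1-C2 has made 31% of its change in bond order, and C8-C1 has made 69% of its change in bond order. On the comparison of the two: the blind forecast that C8-C1 would be further along than C1-C2 at the transition state holds: at the transition state, C8-C1 is further along than C1-C2.

What of the two bonds of the three-carbon unit? The calculation gives C8-C4 with a bond order of 1.42 at the transition state and C2-C4 with a bond order of 1.38.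

Which side does the saddle point look like? On the mean share, the two forming and breaking bonds have made 50% of their change in bond order on average, and the saddle point is central.

How high is the barrier? For the energies, the level is B3LYP-D3/TZVP in the gas phase and the energies are given in electronic energy, unless something else is named; a barrier is counted from the reactant as the data set optimised it on its own. The energies are the RGD1 data set's own, at B3LYP-D3/TZVP; the set assigned the saddle point to this reaction with a trained classifier and reports no path followed from it at a DFT level; bond orders and charges are ours, at B3LYP-D3(BJ)/def2-SVP on the data set's geometries. The calculation gives a barrier of 66.5 kcal/mol in electronic energy at B3LYP-D3/TZVP in the gas phase (above the reactant as the data set optimised it on its own). On that number, the blind forecast of 47.0 kcal/mol for the barrier in electronic energy at B3LYP-D3/TZVP in the gas phase (above the reactant as the data set optimised it on its own) came out 19.5 kcal/mol too low.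

How do the two sides compare? The calculation gives a reaction energy of 14.5 kcal/mol in electronic energy at B3LYP-D3/TZVP in the gas phase (between the molecules of the two sides, each as the data set optimised it on its own). For the way back it gives a 52.0 kcal/mol reverse barrier in electronic energy at B3LYP-D3/TZVP in the gas phase (above the product as the data set optimised it on its own).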